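The reactant `[CH2:4]=[C:8](/[CH:7]=[CH:9]\[CH3:3])c1ncco1` is a branched diene. C8 carries three things: the oxazolyl ring, the terminal methylene carbon C4 by a double bond, and C7 by a single bond. C7 is doubly bonded to C9, and C9 bears the methyl carbon C3, from which H3 departs. In the product `[CH2:3]=[CH:9]/[CH:7]=[C:8](\[CH3:4])c1ncco1` the hydrogen stands on C4, now a methyl group on C8, and C3 is a terminal methylene carbon. As drawn, H3-C3 breaks and H3-C4 forms. C3-C9 rises to a double bond, and so does C7-C8. C9-C7 drops to a single bond, and the same holds for C8-C4. The oxazole ring itself is drawn the same on both sides of the arrow.

From these structures the forecaster reasoned that the cis double bond should place the methyl group on the same side as the methylene end. It pictured the hydrogen passing between the two ends of the five-carbon chain while the double bonds reorganise at once. The forecaster thought that there would be no intermediate and no ground for one bond to hydrogen to change ahead of the other, so it expected the two to change together and the path to run in a single stage. The forecaster expected the hydrogen to lie roughly midway between its two carbons at the saddle point, and it judged that the transition state would be central. On the height of the climb, the forecaster argued that a bond from carbon to hydrogen would have to be given up with limited compensation from the cyclic array. It expected the heteroaryl group on C8 to ease the cost only slightly.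

Two conventions are needed for what comes next: barriers are counted from the minimum at the reactant end of the path; unless something else is named they are given in electronic energy, in the gas phase, at B3LYP-D3(BJ)/def2-SVP; charges are IAO charges and bond orders are Wiberg bond orders in the IAO basis.

The path is followed from the reactant end, with the eye on the two distances from H3 to its carbon partners. On the reactant side of the summit, at 27% of the stretch of the path in which the bonds change the electronic energy at B3LYP-D3(BJ)/def2-SVP in the gas phase is 21.4 kcal/mol above the minimum at the reactant end of the path, with H3-C4 at 1.77 Å (bond order 0.13), H3-C3 at 1.14 Å (0.81). The summit comes next. In the calculation the top of the profile stands as a 30.7 kcal/mol barrier in electronic energy above the minimum at the reactant end of the path at B3LYP-D3(BJ)/def2-SVP in the gas phase. A single-point energy on the same geometries gives a 35.4 kcal/mol barrier in electronic energy above the minimum at the reactant end of the path at ωB97M-V/def2-TZVP//B3LYP-D3(BJ)/def2-SVP in the gas phase. As to the height, the blind forecast of 34.0 kcal/mol for the barrier in electronic energy above the minimum at the reactant end of the path at B3LYP-D3(BJ)/def2-SVP in the gas phase came out 3.3 kcal/mol too high.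

Where does this summit lie within the bond changes? The transition state comes at 49% of the stretch of the path in which the bonds change, and at the transition state, H3-C3 and H3-C4 are about equally far along. The blind forecast that the transition state would be central holds: judged by how far the bond changes have come, the transition state is central.

Beyond the summit the same two distances are the thing to watch, now with C4 as the partner of interest. On the product side, at 77% of the stretch of the path in which the bonds change the electronic energy at B3LYP-D3(BJ)/def2-SVP in the gas phase is 18.8 kcal/mol above the minimum at the reactant end of the path, with H3-C4 at 1.13 Å (bond order 0.83), H3-C3 at 1.81 Å (0.11).

Two matters remain, the form of the path and the sequence of the two bonds to hydrogen. Concerning the form, the blind forecast that the path would run in one stage holds: along the path the bonds change in one stage. For the sequence the calculation offers the midpoints of the two changes: H3-C3 reaches half of its change at 49% of the stretch of the path in which the bonds change, and H3-C4 reaches half of its change at 50% of that stretch. The blind forecast that the two bonds would change together along the path is left without a verdict here.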